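What does exchanging the alkyne `C#CCC(F)F` for `C#CCOC(F)(F)F` do to the barrier of its cycloaddition with the azide `[N-]=[N+]=Nc1ccc(C(F)(F)F)cc1`?

As drawn in `FC(F)(F)c1ccc([N:6]=[N+:7]=[N-:5])cc1.FC(F)C[C:1]#[CH:4]>>FC(F)C[c:1]1[n:5][n:7][n:6](-c2ccc(C(F)(F)F)cc2)[cH:4]1`, the aryl group with its para trifluoromethyl substituent sits on N6, a reacting atom; C4 carries only hydrogen and C1 carries a methylene. Two bonds form, N6-C4 and N5-C1, and a ring closes. The one difference between the members sits on that methylene: a difluoromethyl group in one, a trifluoromethoxy group in the other. It stands on no reacting atom: the methylene lies between it and C1.

From the structures one would expect both groups to be inductively withdrawing. The forecaster reasoned that the methylene would insulate them from the triple bond. Each should then exert a small pull on C1 and C4 through the sigma bonds. The trifluoromethoxy group should withdraw somewhat more strongly through its oxygen. That should slightly lower both the filled and the empty orbital of its alkyne. The forecaster expected these two shifts to largely cancel against an electron-poor azide. It concluded that the two barriers would come out about the same.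

The level is ωB97M-V/def2-TZVP//B3LYP-D3(BJ)/def2-SVP in the gas phase, the energies are given in electronic energy and a barrier is counted from the separated molecules, unless something else is named. For the order of the two members, the blind forecast that the two barriers would come out about the same does not hold: the barrier in electronic energy above the separated molecules at ωB97M-V/def2-TZVP//B3LYP-D3(BJ)/def2-SVP in the gas phase for the trifluoromethoxy member, 18.2 kcal/mol, is lower than that for the difluoromethyl member, 19.9 kcal/mol. In the calculation, the barrier in electronic energy above the separated molecules at ωB97M-V/def2-TZVP//B3LYP-D3(BJ)/def2-SVP in the gas phase of the trifluoromethoxy member lies 1.7 kcal/mol below that of the difluoromethyl member. As to the size of the gap, the blind forecast of 0.4 kcal/mol for the gap between the two barriers in electronic energy above the separated molecules at ωB97M-V/def2-TZVP//B3LYP-D3(BJ)/def2-SVP in the gas phase came out 1.3 kcal/mol too small.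

Next come the transition states, bond by bond. The methylene that carries the change is joined to C1. The bond to ask about next is N5-C1, and then N6-C4. N5-C1 at the transition state of the difluoromethyl member, 2.16 Å, is shorter than N6-C4, 2.21 Å, while N6-C4 at the transition state of the trifluoromethoxy member, 2.19 Å, and N5-C1, 2.18 Å, are about the same. The bond orders are of Wiberg's kind, in the IAO basis, at B3LYP-D3(BJ)/def2-SVP. With these bond orders, at the transition state of the difluoromethyl member, N5-C1 and N6-C4 are about equally far along, and N5-C1 and N6-C4 are about equally far along at the transition state of the trifluoromethoxy member. Both members can then be set side by side: the two members are about the same in the N6-C4 distance, the N5-C1 distance, the share of its change in bond order that N6-C4 has made and the share of its change in bond order that N5-C1 has made, all at the transition state. Along the path, the transition state is early in both members.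

The step ends in a five-membered ring, drawn as `FC(F)Cc1cn(-c2ccc(C(F)(F)F)cc2)nn1` for the difluoromethyl member and `FC(F)(F)OCc1cn(-c2ccc(C(F)(F)F)cc2)nn1` for the trifluoromethoxy member. For that end point, the reaction energy in electronic energy between the separate, relaxed molecules of the two sides at ωB97M-V/def2-TZVP//B3LYP-D3(BJ)/def2-SVP in the gas phase for the trifluoromethoxy member, -73.7 kcal/mol, is lower than that for the difluoromethyl member, -72.6 kcal/mol. Finally, the barrier in electronic energy above the separated molecules at B3LYP-D3(BJ)/def2-SVP in the gas phase for the trifluoromethoxy member, 12.3 kcal/mol, is lower than that for the difluoromethyl member, 13.7 kcal/mol.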